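`[Pd:6]([C@H:4](C(OC)=O)[CH2:3]c1cccc2c1c([C@H](c1nnn[nH]1)CC(OCC)=O)c[nH]2)(<-[P:1](C)(C)C)[Br:5]>>[PdH:6]<-1(<-[CH:4](=[CH:3]1c1c2c(ccc1)[nH]cc2[C@@H](CC(=O)OCC)c1nnn[nH]1)C(=O)OC)([Br:5])<-[P:1](C)(C)C`

We begin at the far end of the drawing, at the five-membered ring with four nitrogens, a tetrazole, and step to the carbon that holds it. That carbon also carries a chain ending in an ethyl ester, and it hangs on the pyrrole ring of an indole. We cross the ring fusion into the six-membered ring of the indole, and on the carbon next to the fusion we find C3, which carries H3. From C3 we walk to C4, which bears a methyl ester, and from C4 we arrive at Pd6.

The neural network potential OrbMol v2 provided both geometries and energies.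

At the start Pd6 carries trimethylphosphine and bromide.

The step is a beta-hydride elimination at palladium.

As drawn, Pd6-H3 forms, and C3-H3 breaks; C3 joins Pd6 as part of the bound alkene.

Now we put to the board what the drawing leaves open. Is H3 still out of reach of the metal when the step begins? It is not drawn, but at the start H3 and C3 are already held by Pd6, an agostic contact. How do the groups on Pd6 sit against each other at the two ends? At the start C4 stands across Pd6 from P1, at the end the former H3 from Br5, and no rearranged form was examined. Which way does the new alkene come out? The bound alkene ends with its two groups on one side of the double bond.

We take the three points in turn, starting with the hydrogen on its way across. C3-H3 passes from 1.21 Å before the step to 1.67 Å in the transition state, and Pd6-H3 is 1.56 Å in the transition structure and 1.53 Å after the step. Next we look at how the metal holds the two carbons. Pd6-C3 goes from 2.29 Å before the step to 2.25 Å at the transition state. Pd6-C4 is 2.16 Å in the transition structure, against 2.06 Å before the step and 2.29 Å after the step. Then comes the link between those carbons, the one that becomes the alkene. C4-C3 is 1.49 Å before the step, 1.41 Å in the transition state and 1.37 Å after the step. We finish the geometry on the two ligands. At the transition state Pd6-P1 stands at 2.29 Å; it is 2.34 Å before the step and 2.24 Å after the step. Pd6-Br5 goes from 2.43 Å before the step to 2.49 Å in the transition state and to 2.53 Å after the step.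

OrbMol v2 aims to copy ωB97M-V/def2-TZVPD; a small network trained at that level on similar steps corrected the electronic energies.

What does the hydrogen's move cost, and where does the step land?

Gas-phase electronic energy is meant, measured from the starting form, except where stated.

We write on the board a 2.2 kcal/mol barrier in electronic energy.

One initial conformer lies behind the barrier.

End minus start is -0.5 kcal/mol in electronic energy, too little to call one the lower.

The thermal terms come from the uncorrected potential.

With those terms added, we write down a barrier of 1.9 kcal/mol in free energy (298 K, one atmosphere, low modes after Grimme). In free energy at 298 K the end lies at -0.2 kcal/mol against the start.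

Two cautions stay on the board beside these figures. In one direction, forward or back, the barrier is near the error of the method. Zero-point energy is left out of the electronic energies, while a hydrogen moves in this step.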